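The groups at the reacting atoms can be read directly off the labelled drawing: `C1C[N+:3]([O-:4])=[CH:6]C1.CN(C)C(=O)[C:1]#[N:9]>>CN(C)C(=O)[C:1]1=[N:9][C@@H:6]2CCC[N:3]2[O:4]1`. As drawn, from left to right, this step is a 1,3-dipolar cycloaddition of a nitrone to a nitrile. The nitrone `[O-:4][N+:3]1=[CH:6]CCC1` is a ring of five atoms: N3, C6 and three methylene groups. N3 carries the formal positive charge, is joined to C6 by a double bond and bears O4, which carries the formal negative charge. The third neighbour of N3 is a ring methylene group. C6 bears one hydrogen and a ring methylene group. The nitrile `CN(C)C(=O)[C:1]#[N:9]` has no ring. C1 is triple-bonded to N9, and N9 bears nothing else. The one further neighbour of C1 is the carbonyl carbon of a dimethylamide group, so the cyano group stands directly on that carbonyl carbon. The carbonyl carbon also holds the carbonyl oxygen and the amide nitrogen, and the amide nitrogen bears two methyl groups. Two bonds form between the molecules: C6-N9 joins the nitrone carbon to the nitrile nitrogen, and O4-C1 joins the nitrone oxygen to the nitrile carbon. C6-N3 drops to a single bond. N9-C1, drawn as a triple bond in the nitrile, is drawn as a double bond in the product. The product `CN(C)C(=O)[C:1]1=[N:9][C@@H:6]2CCC[N:3]2[O:4]1` holds a new ring of five atoms, O4, C1, N9, C6 and N3, fused to the original ring through C6-N3. C1 now bears the dimethylamide group, C6 is a stereocentre that keeps its hydrogen, and the drawing carries no formal charges. Counted from the separated molecules: electronic energies, gas phase, geometries from B3LYP-D3(BJ)/def2-SVP throughout. 4.7 kcal/mol at B3LYP-D3(BJ)/def2-SVP, 9.5 kcal/mol at B3LYP-D3(BJ)/def2-TZVP: this step's barrier moves by +4.8 kcal/mol between the two. Over 51 steps of the class, computed alike, that change has a median of +4.9 kcal/mol; its middle eight tenths run from +4.2 kcal/mol to +5.5 kcal/mol: this step lies inside that span. The barrier at B3LYP-D3(BJ)/def2-SVP with the class's median added came within 0.7 kcal/mol of the barrier at B3LYP-D3(BJ)/def2-TZVP in eight of ten or more of these steps: allow for as much on a next step of the class. For this step too the sum came within the allowance: 9.6 kcal/mol, 0.1 kcal/mol from its barrier at B3LYP-D3(BJ)/def2-TZVP; without the median added the miss is 4.8 kcal/mol; this step is itself among the 51 steps counted.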